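How high is the barrier of the step on our board? Here it is, as drawn: `O=S(=O)(NCC[N:6]([C@@]1(c2c(C(=O)O1)cccc2)c1ccccc1)CCC[CH2:8][Br:2])c1ccc(cc1)C>>[N+:6]1([CH2:8]CCC1)(CCNS(=O)(=O)c1ccc(C)cc1)[C@]1(OC(c2ccccc21)=O)c1ccccc1.[Br-:2]`

What happens here is a ring closure in which an amine drives out bromide from its own chain.

Let us stay with the drawn structures for a moment and read the left side slowly. N6 carries three carbon groups: a two-carbon chain bearing the sulfonamide nitrogen, a four-carbon chain with Br2 on C8, its outermost carbon, and a ring carbon that also bears a phenyl group and a ring oxygen. C8 carries two hydrogens beside its bromine. On the right side, N6 carries four carbon groups and a formal positive charge, and bromide appears as an anion. The new ring on that side has five atoms, one nitrogen and four carbons.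

Which bonds have to change? N6-C8 forms and C8-Br2 breaks. What does the transition state look like, then? How long is each of these two bonds there, and how much bond order does each carry? Let us take the lengths in three pictures, side by side.

The optimised reactant has C8-Br2 at 1.95 Å at the path's start. The saddle point shows N6-C8 at 2.00 Å and C8-Br2 at 2.55 Å at the transition state. The product has N6-C8 of length 1.53 Å at the path's product end.

Now for the bonding itself. GFN2-xTB provided the bond orders, of Wiberg's kind. How much of each bond do we find at the saddle point? The computation shows an N6-C8 bond order of 0.34 at the saddle point and a C8-Br2 bond order of 0.52.

Now the energies: numbers mean gas-phase free energy (low modes after Grimme, 298 K, 1 atm), measured from the path's first minimum, unless noted. A neural network potential named OrbMol v2 provided energies and coordinates. How high, then, is the climb? For this ring closure we have a 34.0 kcal/mol barrier. The balance of the step comes out as a 17.2 kcal/mol reaction energy from start to end of the path, with the products together as an ion pair. One starting conformer lies behind the barrier. The potential mimics ωB97M-V with def2-TZVPD. The reaction energy is uphill only because nothing solvates the ions in the gas phase: in a polar solvent such a ring closure runs downhill, to the ammonium salt.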